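Which bonds change in the step `COc1ccc([C:6]2=[CH:4][CH2:8][O:1][C:3](=O)[C@H:5]2C)cc1>>COc1ccc(/[C:6]([CH:4]=[CH2:8])=[CH:5]\C)cc1.O=[C:3]=[O:1]`, and how high is its barrier?

The reacting atoms all lie in one ring, and the groups on them can be read off the drawing. C5 carries a methyl group and one hydrogen and stands between the carbonyl carbon C3 and the alkene carbon C6. C6 carries the para-methoxyphenyl group, and C4, its partner in the ring double bond, carries one hydrogen. C8 is a methylene carbon bound to C4 on one side and to the ring oxygen O1 on the other. O1 is bound to C3, which also holds the carbonyl oxygen outside the ring, so the ester group lies within the ring. Counting round from C3 through C5, C6, C4, C8 and O1 gives a ring of six atoms.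

The products show what has to happen. One product is `O=[C:3]=[O:1]`, carbon dioxide: its carbon is C3, and its two oxygens are O1 and the carbonyl oxygen. The other is the open chain `[CH2:8]=[CH:4]/[C:6](=[CH:5]/C)c1ccc(OC)cc1`, with the carbons C5, C6, C4 and C8 in a row. It is a diene: the inner carbon C6 keeps the para-methoxyphenyl group, C5 keeps the methyl group, and C8 is a methylene end. Two bonds break, C5-C3 and C8-O1, and these are the two links that hold the ester group in the ring. C5-C6 rises to a double bond, C4-C8 rises to a double bond, and O1-C3 rises to a double bond, and C6-C4 drops to a single bond. In arrows on the drawing, the pair of C5-C3 moves into C5-C6, the pair of the ring double bond moves into C4-C8, and the pair of C8-O1 moves into O1-C3. C5 is a stereocentre in the reactant and an alkene carbon in the diene. Nothing on either side is drawn with a formal charge. That leaves the height of the barrier.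

Each number in a solvent rests on single points at the gas-phase geometries, in electronic energy at B3LYP-D3(BJ)/def2-SVP, and is set against the gas phase; the barrier is counted from the minimum at the reactant end of the path; up to 0.5 kcal/mol counts as about the same. The calculation gives this step a barrier of 34.2 kcal/mol in the gas phase. With the conductor-like model, acetonitrile lowers the barrier by 2.4 kcal/mol; toluene lowers it by 1.3 kcal/mol. With SMD, acetonitrile lowers the barrier by 1.5 kcal/mol; toluene lowers it by 0.6 kcal/mol. For acetonitrile SMD leaves the barrier 0.9 kcal/mol above the conductor-like model's, the larger of the two gaps between the models. By charge is meant the IAO charge. The labelled atoms are C3, C5, C6, C4, C8 and O1, all ring atoms as drawn: at them C5-C3 and C8-O1 break, C5-C6, C4-C8 and O1-C3 rise to double bonds, and C6-C4 drops to a single bond. Signs aside, the labelled atoms bear 0.29 e more charge at the transition state than at the reactant end of the path. Of every 100 steps computed alike whose labelled atoms bear over 0.10 e more charge, signs aside, at the transition state, acetonitrile in the conductor-like model lowers the barrier in 62, leaves it about the same in 21 and raises it in 17: this step is one of the 62 with the lower barrier; in SMD acetonitrile lowers this step's barrier.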